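How high is the barrier for `[CH:5]#[N+:2][NH-:4].CC(=O)c1ccc([C:9]#[C:6]C)cc1>>CC(=O)c1ccc(-[c:9]2[nH:4][n:2][cH:5][c:6]2C)cc1`, and what does its transition state look like?

The forecaster's first thought was that the two ends C5 and N4 would differ in character. The step drawn here, read from left to right, is a 1,3-dipolar cycloaddition of a nitrile imine to an alkyne. Partner A is `[CH:5]#[N+:2][NH-:4]`, which bears N2, N4 and C5, and partner B is `C[C:6]#[C:9]c1ccc(C(C)=O)cc1`, which bears C6 and C9.

Read the drawing with me. C9 carries the ring with the acetyl group, and C6 carries the methyl group. Two bonds must form, C5-C6 and N4-C9, and they close a ring of five atoms with N2 between N4 and C5.

Now back to that first thought. The forecaster thought C5 would be the softer and more reactive end. It reasoned that C5 would carry most of the nucleophilic frontier density. It judged N4 to be harder and more electronegative. It concluded that the bond at C5 should be the more advanced one at the transition state, and that the bond at N4 should lag.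

The forecaster mistakenly judged C9 to be the more electron-poor alkyne carbon and C6 the more electron-rich one, when the ring with the acetyl group in fact makes the far carbon, C6, the more electron-poor. On that mistaken premise, it thought the pairing of atoms would be a poor charge match. It reasoned that the large aryl group would prefer to face the small nitrogen end. It reasoned too that conjugation with the ring would spread the charge on C9, and that C5-C6 could still lead. From this the forecaster guessed a length for each forming bond, and N4-C9 was expected to be clearly the longer.

The forecaster reasoned that the aromatic product would make the step very exothermic. It concluded that the transition state should come early, with both forming bonds still long. For the barrier, the forecaster thought the ring would lower the acceptor orbital of the alkyne. It expected the methyl group to add some cost. It guessed one value for the barrier from these two points.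

Let us now take the calculation item by item, starting with the path itself. The path runs in one stage, through a saddle point with a single imaginary frequency of 397i cm-1. There the reacting atoms form a ring of five atoms.

The optimised structure has C5-C6 measuring 2.28 Å at the transition state. The forecast of 2.15 Å for C5-C6 was 0.13 Å too short, which counts as a hit.

Turning to the other forming bond, the calculation shows N4-C9 measuring 2.50 Å. The forecast of 2.40 Å for N4-C9 was 0.10 Å too short, which counts as a hit.

For scale, the path ends with C5-C6 measuring 1.42 Å at the product end of the path and N4-C9 measuring 1.37 Å.

The motion across the saddle point can be divided between the two contacts. C5-C6 makes up 77% of the stretching of the two forming bonds in the imaginary mode, and N4-C9 makes up 23% of the stretching of the two forming bonds in the imaginary mode.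

Next we need a convention: bond orders are Wiberg bond orders in the IAO basis and charges are IAO charges, at B3LYP-D3(BJ)/def2-SVP. The bond order of C5-C6 at the transition state, 0.25, is larger than that of N4-C9, 0.16. C5-C6 stands at 18% of its change in bond order at the transition state, and N4-C9 stands at 13% of its change in bond order. The two forming bonds have made 16% of their change in bond order on average.

That brings us to the look of the transition state. The blind forecast that the transition state would be early holds: this is an early transition state. Between the partners, partner A has given up 0.06 e of charge at the transition state, and partner B has taken up 0.06 e of charge at the transition state.

Now for the energies you asked about. Unless something else is named, barriers are counted from the complex of the two partners and given in electronic energy, in the gas phase, at ωB97M-V/def2-TZVP//B3LYP-D3(BJ)/def2-SVP. The two ends of the path are separated by a reaction energy of -103.6 kcal/mol in electronic energy between the minima at the two ends of the path at ωB97M-V/def2-TZVP//B3LYP-D3(BJ)/def2-SVP in the gas phase.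

The surrounding medium comes next. Going from the gas phase to the SMD (solvation model based on density) continuum model of acetonitrile at B3LYP-D3(BJ)/def2-SVP, in electronic energy, moves the barrier, counted from the complex of the two partners, by 0.5 kcal/mol: the two values count as about the same. Going from the gas phase to the SMD (solvation model based on density) continuum model of toluene at B3LYP-D3(BJ)/def2-SVP, in electronic energy, moves the barrier, counted from the complex of the two partners, by 0.2 kcal/mol: the two values count as about the same.

Last comes the height of the barrier across the levels. On the geometries optimised at B3LYP-D3(BJ)/def2-SVP, the saddle point's and those of the minima on both sides, the barrier in electronic energy above the complex of the two partners in the gas phase comes to 13.7 kcal/mol at B3LYP-D3(BJ)/def2-SVP, 12.5 kcal/mol at B3LYP-D3(BJ)/6-31G(d), 15.6 kcal/mol at ωB97X-D/6-311+G(d,p), 16.9 kcal/mol at ωB97X-D/def2-TZVP and 14.9 kcal/mol at ωB97M-V/def2-TZVP. The blind forecast of 13.0 kcal/mol for the barrier in electronic energy above the complex of the two partners at ωB97M-V/def2-TZVP//B3LYP-D3(BJ)/def2-SVP in the gas phase was 1.9 kcal/mol too low, which counts as a hit.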